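`CC(C)=[C:5]=[O:9].C1[CH2:6][CH:8]1[OH:7]`

Start with the bonds, and keep your eye on the labels. C6-C5 forms and O9-H7 forms; C8-C6 breaks and O7-H7 breaks. You have two molecules to begin with, `CC(C)=[C:5]=[O:9]` and `C1[CH2:6][CH:8]1[OH:7]`, and one at the end, `CC(C)=[C:5]([OH:9])[CH2:6]C[CH:8]=[O:7]`.

What can you read straight off the drawings? In the alcohol, C6 and C8 are neighbours in a ring of three carbon atoms, and C8 carries the hydroxyl group O7-H7. When C8-C6 breaks, that small ring is opened. C8-O7 rises to a double bond, so C8 ends as the carbon of an aldehyde group. On the other molecule, C5 is the carbon that bears O9. C5-O9 drops to a single bond, O9 takes up H7, and C5 picks up the methylene carbon C6.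

Now count the atoms that take part: H7, O7, C8, C6, C5, O9. At the saddle point these reacting atoms form a ring of six.

Where was that saddle point located? It was optimised, along with the minima on both sides of it, at B3LYP-D3(BJ)/def2-SVP; every other level you will meet is a single point on those geometries. Here you need an energy, and so a convention: what follows is electronic energy at B3LYP-D3(BJ)/def2-SVP in the gas phase wherever nothing else is named, with each barrier counted from the separated molecules.

How high is the barrier at the geometry's own level? The answer is a barrier of 23.5 kcal/mol in electronic energy above the separated molecules at B3LYP-D3(BJ)/def2-SVP in the gas phase.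

What does the dispersion term contribute to this number? Leaving it out gives a barrier of 30.4 kcal/mol in electronic energy above the separated molecules at B3LYP/def2-SVP//B3LYP-D3(BJ)/def2-SVP in the gas phase. Put as a difference, at B3LYP-D3(BJ)/def2-SVP, in electronic energy, the D3(BJ) dispersion term lowers the barrier, counted from the separated molecules, by 6.9 kcal/mol.

What comes out at the next level? There you find a barrier of 29.2 kcal/mol in electronic energy above the separated molecules at M06-2X/def2-TZVP//B3LYP-D3(BJ)/def2-SVP in the gas phase. Which way is the shift against the geometry's own level, and how much is it? Here going from B3LYP-D3(BJ)/def2-SVP to M06-2X/def2-TZVP//B3LYP-D3(BJ)/def2-SVP, in electronic energy in the gas phase, raises the barrier, counted from the separated molecules, by 5.7 kcal/mol.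

And the remaining level? The single points there yield a barrier of 29.1 kcal/mol in electronic energy above the separated molecules at ωB97M-V/def2-TZVP//B3LYP-D3(BJ)/def2-SVP in the gas phase. As for its shift, going from B3LYP-D3(BJ)/def2-SVP to ωB97M-V/def2-TZVP//B3LYP-D3(BJ)/def2-SVP, in electronic energy in the gas phase, raises the barrier, counted from the separated molecules, by 5.6 kcal/mol.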